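`C/[N:1]=[CH:6]/[C:5]([N+](=O)[O-])=[CH:4]\[O:2][C:8](C)=O>>C[N:1](/[CH:6]=[C:5](/[N+](=O)[O-])[CH:4]=[O:2])[C:8](C)=O`

`CC(C)O[C:5](/[CH:6]=[N:1]/C)=[CH:4]/[O:2][C:8](C)=O>>CC(C)O/[C:5](=[CH:6]/[N:1](C)[C:8](C)=O)[CH:4]=[O:2]`

One class holds both reactions shown: taken from left to right as drawn, either one is a 1,5-shift of an acyl group from oxygen to nitrogen.

The nitro member and the isopropoxy member share one chain of reacting atoms. On the left-hand side of each, N1 bears a methyl group and is double-bonded to C6; C6 is singly bonded to C5, C5 is double-bonded to C4, and C4 carries O2, which bears the acetyl carbon C8. On the right-hand side of each, C8 stands on N1, which now carries the methyl group and the acetyl group, and C4 and O2 form an aldehyde group. N1-C8 forms and O2-C8 breaks. In the same drawing, N1-C6 drops to a single bond, C6-C5 rises to a double bond, C5-C4 drops to a single bond and C4-O2 rises to a double bond. One group is changed: the nitro member has a nitro group on C5, joined through its nitrogen, and the isopropoxy member has an isopropoxy group on C5, joined through its oxygen. On both sides of each reaction this group sits on C5, the atom shared by C6-C5 and C5-C4. C5 stands two bonds from N1, two bonds from O2 and three bonds from C8.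

Which member has the lower, that is the more negative, reaction energy is said only for differences above 1.0 kcal/mol; the four reaction energies are electronic energies, computed at B3LYP-D3(BJ)/def2-SVP; right-hand side less left-hand side, taken between the reactant and the product, each at its lowest located minimum: that is either member's reaction energy; the structures of reactants and products were optimised once, in the gas phase, and both media use them. In the gas phase the reaction energy of the nitro member is -14.1 kcal/mol and that of the isopropoxy member -8.0 kcal/mol; the nitro member's reaction energy is the lower of the two, by 6.1 kcal/mol. The nitro member has a reaction energy of -15.6 kcal/mol in a conductor-like polarizable continuum model of toluene, the isopropoxy member one of -8.7 kcal/mol, so that the nitro member lies 6.9 kcal/mol lower. The isopropoxy member's reaction energy less the nitro member's equals the energy of an exchange on paper, in which the isopropoxy member's reaction runs forwards and the nitro member's backwards. From the gas phase to the conductor-like model of toluene, -1.5 kcal/mol is the shift of the nitro member's reaction energy and -0.7 kcal/mol that of the isopropoxy member's; the difference between the two changes by 0.8 kcal/mol, from +6.1 kcal/mol to +6.9 kcal/mol. From 147 reactions of this class 168 pairs were formed and counted: this change of medium shifts a reaction energy by 1.0 kcal/mol and the difference within a pair by 0.6 kcal/mol, median sizes; in eight pairs out of ten the difference changes by at most 1.2 kcal/mol; 107 pairs can be ranked in the gas phase, and in the conductor-like model of toluene the ranking is unchanged in 95, reversed in none and lost, as too close, in 12; that count includes this pair. For a pair of the class that was not counted, the difference in the gas phase serves as the estimate in the conductor-like model of toluene, to within 1.2 kcal/mol eight times out of ten; in 95 of the 107 ranked pairs the lower member stays the same; single reaction energies are shifted more, but less than twice as much: 1.0 kcal/mol against 0.6 kcal/mol in the median; the accuracy of the continuum model is not what these counts test. This pair: a change of 0.8 kcal/mol in the difference, within the 1.2 kcal/mol that covers eight pairs in ten; the nitro member stays the lower member, in the gas phase and in the conductor-like model of toluene.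

How often such an estimate holds was counted on some computed cases of the class; for further cases it may hold less often.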